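`CC(C)[C:9]1=[CH:6][C:5](=O)[C@@H:8]1C#N`

Which bonds have to be made and which broken among C5, C6, C8 and C9 can be read off the drawn reaction: `CC(C)[C:9]1=[CH:6][C:5](=O)[C@@H:8]1C#N>>CC(C)/[C:9]([CH:6]=[C:5]=O)=[CH:8]/C#N`. As drawn, from left to right, this step is an electrocyclic ring opening of a cyclobutenone to a vinylketene.

The reactant is a four-membered carbon ring. Going round it, C9 is joined to C6 by a double bond, C6 to the carbonyl carbon C5 by a single bond, C5 to C8 by a single bond, and C8 back to C9 by a single bond. C9 carries an isopropyl group and no hydrogen. C6 carries one hydrogen. C5 carries the molecule's one oxygen, as a carbonyl group. C8 carries one hydrogen and a cyano group, and it is the one stereocentre drawn in the molecule. The isopropyl and cyano groups therefore sit on neighbouring ring carbons, and the carbonyl carbon lies between C6 and C8.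

The C5-C8 bond breaks, and this opens the ring. That is the one bond lost outright, and no pair of atoms that stands apart in the reactant ends up bonded. The C5-C6 bond rises to a double bond. The C9-C8 bond rises to a double bond. The C6-C9 bond drops to a single bond.

The product is an open chain. C5 now bears two double bonds, one to C6 and one to oxygen. C8 is now an alkene carbon, and the drawn geometry puts its cyano group across the new double bond from the isopropyl group on C9.

The geometries come from B3LYP-D3(BJ)/def2-SVP; the barriers, electronic energies in the gas phase, count from the minimum at the reactant end of the path. 24.7 kcal/mol at M06-2X/def2-TZVP, 25.4 kcal/mol at ωB97M-V/def2-TZVP: this step's barrier moves by +0.7 kcal/mol between the two. For that change the class's median is +0.9 kcal/mol over 91 steps computed alike; eight of ten lie between +0.6 kcal/mol and +1.5 kcal/mol; this step lies inside that span. Add the class's median to a barrier at M06-2X/def2-TZVP: in eight of ten or more of these steps the sum lay within 0.6 kcal/mol of the barrier at ωB97M-V/def2-TZVP; on a next step of the class allow for as much. Held against this step: the sum, 25.6 kcal/mol, lies 0.2 kcal/mol from the barrier at ωB97M-V/def2-TZVP, 25.4 kcal/mol: inside the allowance.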